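`C[N:4]=[N+:7]=[N-:6].C[C:9]([N+](=O)[O-])=[CH2:5]>>C[N:4]1[N:7]=[N:6][C@:9](C)([N+](=O)[O-])[CH2:5]1`

`CC(C)[N:4]=[N+:7]=[N-:6].C[C:9]([N+](=O)[O-])=[CH2:5]>>CC(C)[N:4]1[N:7]=[N:6][C@@:9](C)([N+](=O)[O-])[CH2:5]1`

As drawn, from left to right, either reaction is a 1,3-dipolar cycloaddition of an azide to an alkene.

The methyl member and the isopropyl member share the same alkene and the same azide chain. The alkene has a methylene end, C5, and an inner carbon, C9, which bears a methyl group and a nitro group. The azide chain runs N4, N7, N6, with a formal positive charge on N7 and a formal negative charge on N6; N4 is the end that carries the organic group. In each member two bonds form, N4-C5 and N6-C9, and they join the chain and the alkene into one ring. No bond is drawn as breaking. C5-C9 drops to a single bond, N4-N7 drops to a single bond, and N7-N6 is drawn as a double bond on both sides of the arrow. The one group that differs is the group on N4: a methyl group in the methyl member, an isopropyl group in the isopropyl member. It sits directly on an atom that gains a bond, and its own bond to N4 is drawn unchanged. Each product is a triazoline, a five-membered ring running N4, N7, N6, C9, C5 and back to N4, with the methyl and nitro groups on C9.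

No lower barrier is named where the two lie within 1.0 kcal/mol; electronic energy and the level B3LYP-D3(BJ)/def2-SVP apply to every barrier here; one set of geometries, from the gas phase, serves both media; either member's barrier starts from the separated molecules.

The methyl member's barrier stands at 10.1 kcal/mol and the isopropyl member's at 8.8 kcal/mol in the gas phase; the gap is 1.3 kcal/mol, and the lower barrier is the isopropyl member's.

In a conductor-like polarizable continuum model of toluene one finds a barrier of 10.5 kcal/mol for the methyl member and of 9.4 kcal/mol for the isopropyl member; the isopropyl member's is the lower by 1.1 kcal/mol.

Between the gas phase and the conductor-like model of toluene the two barriers move by +0.4 kcal/mol (the methyl member) and +0.6 kcal/mol (the isopropyl member); the gap, the isopropyl member's barrier less the methyl member's, goes from -1.3 kcal/mol to -1.1 kcal/mol: a move of 0.2 kcal/mol.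

Taking the counted pairs of the class together, 490 pairs of 505 reactions, a single barrier moves by a median of 0.8 kcal/mol, the gap of a pair by a median of 0.3 kcal/mol, signs left aside; eight of ten gaps stay within 0.6 kcal/mol; of the 278 pairs whose gap is called in the gas phase, the order in the conductor-like model of toluene is the same in 253, the reverse in none and too close to call in 25; this pair is among those counted.

With a further pair of the class in view, the gap in the conductor-like model of toluene is estimated as the gap in the gas phase, plus or minus 0.6 kcal/mol in eight cases of ten; a barrier by itself moves by 0.8 kcal/mol in the median, at least twice as far as a gap (0.3 kcal/mol); these numbers leave aside how near the continuum model comes to the truth.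

The gap of this pair moves by 0.2 kcal/mol, which lies within the 0.6 kcal/mol that covers eight cases of ten; and the order stands: the lower barrier is the isopropyl member's in the gas phase and in the conductor-like model of toluene.

How often such an estimate holds was counted on some computed cases of the class; for further cases it may hold less often.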